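Notes to self. What the forecaster had: the structures, the bonds that change, the level, the medium and the question. What it lacked: every number of the calculation. The step as drawn is `O=C1CC[N+:6](=[CH2:1])[N-:3]1.C[C:5]([N+](=O)[O-])=[CH2:2]>>C[C@:5]1([N+](=O)[O-])[CH2:1][N:6]2CCC(=O)[N:3]2[CH2:2]1`. As drawn, from left to right, this step is a 1,3-dipolar cycloaddition of an azomethine imine to an alkene. Partner A is `[CH2:1]=[N+:6]1CCC(=O)[N-:3]1`, which bears C1, N3 and N6, and partner B is `[CH2:2]=[C:5](C)[N+](=O)[O-]`, which bears C2 and C5.

Reading the drawing: partner A carries a five-membered ring with a carbonyl group. N3 is the ring nitrogen with the formal negative charge, bonded to the carbonyl carbon and to N6. N6 bears the formal positive charge and the methylene carbon C1. In partner B, C2 is the terminal methylene carbon, and C5 carries the methyl group and the nitro group. Two bonds form, C1-C5 and N3-C2. C1-N6 drops to a single bond, and C5-C2 drops to a single bond. The product is bicyclic, two five-membered rings sharing the nitrogen-nitrogen bond.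

The forecaster reasoned that N3 would act as the nucleophilic end of the dipole and C2 as the electrophilic end of the alkene. It reasoned that attack of N3 on C2 would push electron density onto C5, where the nitro group would soak it up. It expected N3-C2 to be the shorter and more developed bond at the transition state. It expected C1-C5 to stay long because C5 would carry both the methyl group and the nitro group. The forecaster reasoned that the nitro group would lower the empty orbital of partner B and that the negative nitrogen would raise the filled orbital of partner A. It concluded that the orbital gap would be small and guessed its barrier from that. The forecaster expected an early transition state from a strongly exothermic ring closure with a small orbital gap.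

Now the calculation. The path runs in one stage, and the saddle point has a single imaginary frequency of 413i cm-1. Start with the nitrogen side, where the optimised structure has N3-C2 measuring 1.93 Å at the transition state. The forecast of 2.10 Å for N3-C2 is 0.17 Å longer than the calculated value. For scale, the ring ends with N3-C2 measuring 1.44 Å at the product end of the path. On the carbon side, the geometry has C1-C5 measuring 2.42 Å at the transition state. The forecast of 2.50 Å for C1-C5 is 0.08 Å longer than the calculated value and counts as a hit. Its carbon side ends with C1-C5 measuring 1.55 Å at the product end of the path.

How far have the bonds come? For that question, the bond orders are of Wiberg's kind, in the IAO basis and the charges are IAO charges, at B3LYP-D3(BJ)/def2-SVP. The saddle point carries an N3-C2 bond order of 0.48 at the transition state and a C1-C5 bond order of 0.25. The two bonds drawn double in the reactants stand at a C1-N6 bond order of 1.48 and a C5-C2 bond order of 1.37. N3-C2 stands at 47% of its change in bond order, and C1-C5 stands at 25% of its change in bond order. On average the two forming bonds stand at 36% of their change in bond order. The blind forecast that the transition state would be early holds: the transition state is early. In the motion across the saddle point, of the stretching of the two forming bonds in the imaginary mode, N3-C2 makes up 64%.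

Next, the flow of charge. Partner A has given up 0.18 e of charge at the transition state, and partner B has taken up 0.18 e of charge at the transition state. Atom by atom, N3 carries -0.34 e on N3 at the reactant end of the path and -0.24 e on N3 at the transition state. Orbital energies come next, with the HOMO of partner A at -6.2 eV at B3LYP-D3(BJ)/def2-SVP facing the LUMO of partner B at -2.5 eV at B3LYP-D3(BJ)/def2-SVP. The other pairing has the HOMO of partner B at -8.1 eV at B3LYP-D3(BJ)/def2-SVP facing the LUMO of partner A at -1.7 eV at B3LYP-D3(BJ)/def2-SVP. The gap from the HOMO of partner B to the LUMO of partner A at B3LYP-D3(BJ)/def2-SVP, 6.4 eV, is larger than the gap from the HOMO of partner A to the LUMO of partner B at B3LYP-D3(BJ)/def2-SVP, 3.7 eV.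

For the energies, unless something else is named, barriers are counted from the separated molecules and given in electronic energy, in the gas phase, at ωB97M-V/def2-TZVP//B3LYP-D3(BJ)/def2-SVP. This step's numbers are for its exo transition state, which lies above the endo one. Getting each partner into its transition-state shape has a price. The electronic distortion energy of partner A at B3LYP-D3(BJ)/def2-SVP in the gas phase, 8.1 kcal/mol, is smaller than that of partner B, 12.6 kcal/mol. Against that stands an electronic interaction energy of -19.3 kcal/mol between the two distorted partners at the transition state at B3LYP-D3(BJ)/def2-SVP in the gas phase. Over the whole step the calculation has a reaction energy that comes to -44.4 kcal/mol in electronic energy between the separate, relaxed molecules of the two sides at ωB97M-V/def2-TZVP//B3LYP-D3(BJ)/def2-SVP in the gas phase. The climb itself comes out as a barrier that comes to 6.5 kcal/mol in electronic energy above the separated molecules at ωB97M-V/def2-TZVP//B3LYP-D3(BJ)/def2-SVP in the gas phase. The blind forecast of 11.0 kcal/mol for the barrier in electronic energy above the separated molecules at ωB97M-V/def2-TZVP//B3LYP-D3(BJ)/def2-SVP in the gas phase lies 4.5 kcal/mol over the calculated value.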